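How high is the barrier of the step `O=[N+]([O-])/[C:2](=[CH:9]\CCC[CH:7]=[CH2:8])[CH:6]=[CH2:3]>>O=[N+]([O-])[C:2]1=[CH:6][CH2:3][CH2:8][C@@H:7]2CCC[C@@H:9]21`, and how far does that number differ from level to level?

Two bonds have to be made, C9-C7 and C3-C8, and as drawn the step breaks no bond outright. C9-C2, C6-C3 and C7-C8 each drop to a single bond, and C2-C6 rises to a double bond. The nitro group stands on C2 in both structures. A chain of three methylene groups joins C9 to C7, so both new bonds close inside one molecule. The product holds a six-membered ring fused to a five-membered ring, and the double bond of the six-membered ring is C2-C6. As drawn, from left to right, this step is an intramolecular Diels-Alder reaction.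

The saddle point and the minima on both sides were optimised at B3LYP-D3(BJ)/def2-SVP, and the saddle point has a cis ring fusion. Each further level in this answer is a single point on those geometries.

What barrier and what reaction energy belong to the geometry's own level? Unless something else is named, barriers are counted from the reactant at its lowest located minimum and given in electronic energy, in the gas phase, at B3LYP-D3(BJ)/def2-SVP. The calculation gives an 18.0 kcal/mol barrier at B3LYP-D3(BJ)/def2-SVP in the gas phase, in electronic energy, above the reactant at its lowest located minimum. From reactant to product it finds a reaction energy of -41.8 kcal/mol at B3LYP-D3(BJ)/def2-SVP in the gas phase, in electronic energy, between the reactant and the product, each at its lowest located minimum.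

What happens to these two numbers when the functional stays and the basis set is another? This single point comes to a 20.8 kcal/mol barrier at B3LYP-D3(BJ)/def2-TZVP//B3LYP-D3(BJ)/def2-SVP in the gas phase, in electronic energy, above the reactant at its lowest located minimum. For the step as a whole it yields a reaction energy of -36.0 kcal/mol at B3LYP-D3(BJ)/def2-TZVP//B3LYP-D3(BJ)/def2-SVP in the gas phase, in electronic energy, between the reactant and the product, each at its lowest located minimum. With B3LYP-D3(BJ)/def2-SVP as the reference, B3LYP-D3(BJ)/def2-TZVP//B3LYP-D3(BJ)/def2-SVP gives a barrier, counted from the reactant at its lowest located minimum, that is 2.8 kcal/mol higher, in electronic energy in the gas phase.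

And with another functional on the original basis set? That level has a 15.8 kcal/mol barrier at PBE0-D3(BJ)/def2-SVP//B3LYP-D3(BJ)/def2-SVP in the gas phase, in electronic energy, above the reactant at its lowest located minimum. Its value for the whole step is a reaction energy of -52.7 kcal/mol at PBE0-D3(BJ)/def2-SVP//B3LYP-D3(BJ)/def2-SVP in the gas phase, in electronic energy, between the reactant and the product, each at its lowest located minimum. With B3LYP-D3(BJ)/def2-SVP as the reference, PBE0-D3(BJ)/def2-SVP//B3LYP-D3(BJ)/def2-SVP gives a barrier, counted from the reactant at its lowest located minimum, that is 2.2 kcal/mol lower, in electronic energy in the gas phase.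

Two further functionals remain, each taken with the basis set of the first single point. What does each of them give? The first of the two arrives at a 22.6 kcal/mol barrier at M06-2X/def2-TZVP//B3LYP-D3(BJ)/def2-SVP in the gas phase, in electronic energy, above the reactant at its lowest located minimum. Reactant and product stand apart by a reaction energy of -41.8 kcal/mol at M06-2X/def2-TZVP//B3LYP-D3(BJ)/def2-SVP in the gas phase, in electronic energy, between the reactant and the product, each at its lowest located minimum. With B3LYP-D3(BJ)/def2-SVP as the reference, M06-2X/def2-TZVP//B3LYP-D3(BJ)/def2-SVP gives a barrier, counted from the reactant at its lowest located minimum, that is 4.6 kcal/mol higher, in electronic energy in the gas phase.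

The last single point carries a 24.5 kcal/mol barrier at ωB97X-D/def2-TZVP//B3LYP-D3(BJ)/def2-SVP in the gas phase, in electronic energy, above the reactant at its lowest located minimum. The step as a whole then has a reaction energy of -44.8 kcal/mol at ωB97X-D/def2-TZVP//B3LYP-D3(BJ)/def2-SVP in the gas phase, in electronic energy, between the reactant and the product, each at its lowest located minimum. With B3LYP-D3(BJ)/def2-SVP as the reference, ωB97X-D/def2-TZVP//B3LYP-D3(BJ)/def2-SVP gives a barrier, counted from the reactant at its lowest located minimum, that is 6.5 kcal/mol higher, in electronic energy in the gas phase.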